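Bonds to track, reading `FC(F)(F)O[C:7]1=[C:5](C(F)(F)F)[CH2:2][N:6]=[N:3][CH2:4]1>>FC(F)(F)O[C:7]([C:5](C(F)(F)F)=[CH2:2])=[CH2:4].[N:6]#[N:3]`: C2-N6 and C4-N3 are the two that break, and no new bond forms between atoms that were unbonded in the reactant. The step drawn here, read from left to right, is a retro-Diels-Alder loss of dinitrogen from a 3,6-dihydropyridazine to a diene.

Reactant to start with. It is a six-membered ring of four carbons and two nitrogens, read around as C7, C5, C2, N6, N3, C4. The ring holds two double bonds: C5-C7 between carbons and N3-N6 between the nitrogens. C2 and C4 are methylene carbons with two hydrogens each, and each links a nitrogen to one of the alkene carbons: C2 joins N6 to C5, and C4 joins N3 to C7. The nitrogens carry no hydrogen and no substituent. The substituents sit on the alkene carbons: a trifluoromethyl group on C5, and a trifluoromethoxy group on C7, bonded through its oxygen. So the two methylene carbons are not alike as drawn: C2 is next to the carbon with the trifluoromethyl group, C4 next to the carbon with the oxygen. There are no formal charges anywhere.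

Now what is new. Beside the two breaks, four bonds change order. C2-C5 rises to a double bond, C7-C4 rises to a double bond, and C5-C7 drops to a single bond. N3-N6 turns from the double bond of the ring into the triple bond of dinitrogen, `N#N`. The carbon part is the open-chain diene `[CH2:4]=[C:7](OC(F)(F)F)[C:5](=[CH2:2])C(F)(F)F`: no ring is left, and C2 and C4 are now terminal methylene ends.

Both barriers are electronic energies in the gas phase, counted from the reactant at its lowest located minimum, on geometries from B3LYP-D3(BJ)/def2-SVP. This step's barrier reads 10.5 kcal/mol at M06-2X/def2-TZVP and 11.5 kcal/mol at ωB97M-V/def2-TZVP, a move by +1.0 kcal/mol. Its class, 326 steps computed alike, has a median of +1.1 kcal/mol for that change, with eight of ten from +0.9 kcal/mol to +1.5 kcal/mol: this step lies inside that span. For a next step of this class computed alike: add the class's median to the barrier at M06-2X/def2-TZVP and allow for 0.4 kcal/mol: so near the sum came to the barrier at ωB97M-V/def2-TZVP in eight of ten or more of these steps. For this step the sum is 11.6 kcal/mol and the barrier at ωB97M-V/def2-TZVP 11.5 kcal/mol: 0.1 kcal/mol apart, within the allowance.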